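`Clc1ccc(/[CH:8]=[S+:4]/[O-:1])cc1.FC(F)(F)[C:6]#[CH:9]`

Start with what sits at the reacting atoms: a para-chlorophenyl ring and one hydrogen on C8 of the one reactant, a trifluoromethyl group on C6 of the other, and one hydrogen on C9 at the open end of its triple bond. The reaction as drawn is `Clc1ccc(/[CH:8]=[S+:4]/[O-:1])cc1.FC(F)(F)[C:6]#[CH:9]>>FC(F)(F)[C:6]1=[CH:9][O:1][S:4][C@@H:8]1c1ccc(Cl)cc1`. The step drawn here, read from left to right, is a 1,3-dipolar cycloaddition of a sulfine (a thiocarbonyl oxide) to an alkyne. This sulfine has two forms, and this step starts from the one with the larger group on carbon across from the oxygen; its barrier and reaction energy count from that form alone.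

The sulfine has a chain of three atoms, C8, S4 and O1: C8 is double-bonded to S4, and S4 is single-bonded to O1, with a formal positive charge on S4 and a formal negative charge on O1. The alkyne has its triple bond between C6 and C9. Two bonds form: C8-C6 joins the sulfine carbon that bears the aryl ring to the alkyne carbon that bears the trifluoromethyl group, and O1-C9 joins the oxygen to the alkyne carbon that bears hydrogen. C8-S4 drops to a single bond, and C6-C9 drops from a triple to a double bond. The product is a neutral ring of five atoms, C6, C9, O1, S4 and C8, with both formal charges gone. In it, C8 is a stereocentre, drawn with one configuration and bonded to hydrogen, the aryl ring, S4 and C6. The trifluoromethyl group sits on C6 of the ring's double bond, next to C8.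

Each barrier stands above the separated molecules; the structures are the gas-phase ones throughout, and a solvent model is laid on them in single-point calculations; all barriers rest on electronic energies from B3LYP-D3(BJ)/def2-SVP. In the gas phase this step's barrier is 4.4 kcal/mol; in a conductor-like polarizable continuum model of acetonitrile it is 7.6 kcal/mol, and the shift is +3.2 kcal/mol. With 695 steps of this class counted, a median shift of +3.1 kcal/mol is found, and a span of +1.5 kcal/mol to +4.2 kcal/mol for eight of ten; this step, itself counted, lies within that span. With a further step of the class in view, the estimate of the barrier in the conductor-like model of acetonitrile is the value in the gas phase plus 3.1 kcal/mol; the margin that goes with the estimate is 1.6 kcal/mol (so far does the span reach from its median); the margin tells how well the one medium's barrier can stand in for the other's, nothing on the continuum model's accuracy; the margin of this class is larger than half of its median shift (1.6 kcal/mol against 3.1 kcal/mol): in eight of ten counted steps the barrier shifts the same way, by +1.5 kcal/mol at one end and +4.2 kcal/mol at the other. For the step at hand, 4.4 kcal/mol plus 3.1 kcal/mol gives 7.5 kcal/mol; the barrier computed in the conductor-like model of acetonitrile is 7.6 kcal/mol, and that leaves 0.1 kcal/mol, inside the margin; with nothing added the gap would be 3.2 kcal/mol. A basis as small as def2-SVP describes oxidised sulfur poorly. With the geometries unchanged, a better level, ωB97M-V/def2-TZVP, gives this step a gas-phase barrier of 14.4 kcal/mol.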